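The methyl member is drawn as `C[CH:9]=[C:1]=O.C[Si](C)(C)CC[CH:8]=[O:2]>>C[Si](C)(C)CC[C@@H:8]1[C@@H:9](C)[C:1](=O)[O:2]1`, and the fluoro member as `O=[C:1]=[CH:9]F.C[Si](C)(C)CC[CH:8]=[O:2]>>C[Si](C)(C)CC[C@H:8]1[C@H:9](F)[C:1](=O)[O:2]1`.

Read from left to right, both reactions drawn here are of one class: each is a [2+2] cycloaddition of a ketene with a carbonyl compound to a beta-lactone.

The single change between the two structures lies on C9: the methyl member carries a methyl group there, the fluoro member a fluorine atom. C9 is itself a reacting atom, so the varied group sits directly on a carbon at which a new bond forms. The ketene of the methyl member is methylketene, that of the fluoro member fluoroketene; in each, C9 also bears one hydrogen and is doubly bonded to C1, which is doubly bonded to a terminal oxygen atom. The second molecule is the same aldehyde in both reactions. Its carbonyl carbon C8 is doubly bonded to O2 and carries a two-carbon chain that ends in a trimethylsilyl group, so the silicon stands well away from the reacting atoms. In both reactions two bonds form, C9-C8 and C1-O2. C9-C1 drops to a single bond, and C8-O2 drops to a single bond. Each product is a beta-lactone, a four-membered ring of C1, C9, C8 and O2, in which C1 retains its terminal oxygen as a carbonyl group and C8 retains the silyl-bearing chain. Both products are drawn with defined configuration at C8 and C9.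

A barrier means, for both members, the height above the separated molecules; all barriers here come from one level, B3LYP-D3(BJ)/def2-SVP, in the gas phase; each structure is optimised at B3LYP-D3(BJ)/def2-SVP, and the harmonic frequencies are computed on it at the same level; at 1.0 kcal/mol or less a gap counts as too close to call; a zero-point-corrected energy holds the electronic energy and the zero-point energy of the harmonic vibrations.

In electronic energy the calculation gives 18.2 kcal/mol for the methyl member and 7.1 kcal/mol for the fluoro member; between the two lies a gap of 11.1 kcal/mol, the fluoro member being the lower.

The methyl member comes to a barrier of 19.4 kcal/mol in the zero-point-corrected energy, the fluoro member to one of 8.5 kcal/mol: the two lie 10.9 kcal/mol apart, and the fluoro member has the lower barrier.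

With the change of the kind of energy the methyl member's barrier moves by +1.2 kcal/mol and the fluoro member's by +1.4 kcal/mol; taken as the fluoro member's barrier less the methyl member's, the gap is -11.1 kcal/mol in electronic energy and -10.9 kcal/mol in the zero-point-corrected energy, a move of 0.2 kcal/mol.

Among 461 counted pairs that 357 reactions of the class form, the same change of the kind of energy moves a barrier by 1.6 kcal/mol in the median and a pair's gap by 0.1 kcal/mol, sizes without sign; eight of ten gaps move by 0.3 kcal/mol or less; counted over the 338 pairs whose gap is called in electronic energy: the same order in the zero-point-corrected energy in 333, the other order in none, too close to call in 5; this pair is among those counted.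

Turning to a further pair of the class, what the gap is in electronic energy serves as the estimate in the zero-point-corrected energy, and 0.3 kcal/mol is what eight of ten keep within; the barriers themselves move at least twice as far: 1.6 kcal/mol in the median against 0.1 kcal/mol; how true the harmonic treatment is lies outside these numbers.

With 0.2 kcal/mol, the move of this pair's gap lies within the 0.3 kcal/mol that eight of ten keep; the pair's order holds: the fluoro member has the lower barrier in electronic energy and in the zero-point-corrected energy.

How often such an estimate holds was counted on some computed cases of the class; for further cases it may hold less often.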